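The reactant `C=[C:3]1[CH2:9][C:8]1(N)[CH2:1][OH:7]` is a three-membered carbon ring made of C3, C9 and C8. C3 carries a methylene group outside the ring through a double bond. C9 is a plain methylene member. C8 bears two groups, an amino group and the hydroxymethyl arm, in which C1 is bonded to O7 and O7 holds H7.

What has to happen to reach `C=C=C(C)N` and `C=O`? The labelled reaction is `C=[C:3]1[CH2:9][C:8]1(N)[CH2:1][OH:7]>>C=[C:3]=[C:8](N)[CH3:9].[O:7]=[CH2:1]`. The arm leaves as formaldehyde: C8-C1 breaks, and C1-O7 rises to a double bond. The hydroxyl hydrogen changes owner: O7-H7 breaks and C9-H7 forms, so C9 ends as a methyl group on C8. The small ring opens: C9-C3 breaks, and C8-C3 rises to a double bond. C3 then stands between two double bonds.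

How are the reacting atoms arranged at the saddle point? H7, O7, C1, C8, C3 and C9 form a ring of six atoms there, in which every one of the changing bonds lies.

Three bonds break and one forms in the same step. How high is the barrier, and where do the products lie against the reactant? Before any energy, the convention: energies are given in electronic energy at B3LYP-D3(BJ)/def2-SVP in the gas phase, unless something else is named, and a barrier is counted from the minimum at the reactant end of the path. For the climb the optimisation yields a barrier of 68.4 kcal/mol in electronic energy above the minimum at the reactant end of the path at B3LYP-D3(BJ)/def2-SVP in the gas phase. Across the step it finds a 4.0 kcal/mol reaction energy in electronic energy between the minima at the two ends of the path at B3LYP-D3(BJ)/def2-SVP in the gas phase.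

How far do these numbers depend on the level at which they are evaluated? The saddle point and the minima on both sides were optimised once, and every other level is a single point on those geometries.

What comes of leaving out the dispersion term while keeping all else? The single points have a barrier of 69.0 kcal/mol in electronic energy above the minimum at the reactant end of the path at B3LYP/def2-SVP//B3LYP-D3(BJ)/def2-SVP in the gas phase. As for the difference, at B3LYP-D3(BJ)/def2-SVP, in electronic energy, the D3(BJ) dispersion term moves the barrier, counted from the minimum at the reactant end of the path, by 0.6 kcal/mol, which counts as about the same. Between the two ends they have a 4.0 kcal/mol reaction energy in electronic energy between the minima at the two ends of the path at B3LYP/def2-SVP//B3LYP-D3(BJ)/def2-SVP in the gas phase.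

What does the next level say of the same climb? Here the energies come out as a barrier of 75.8 kcal/mol in electronic energy above the minimum at the reactant end of the path at M06-2X/def2-TZVP//B3LYP-D3(BJ)/def2-SVP in the gas phase. In terms of the shift, set against B3LYP-D3(BJ)/def2-SVP, M06-2X/def2-TZVP//B3LYP-D3(BJ)/def2-SVP raises the barrier, counted from the minimum at the reactant end of the path, by 7.4 kcal/mol, both in electronic energy in the gas phase. For the whole step there is a 9.3 kcal/mol reaction energy in electronic energy between the minima at the two ends of the path at M06-2X/def2-TZVP//B3LYP-D3(BJ)/def2-SVP in the gas phase.

And the remaining level? The result is a barrier of 74.0 kcal/mol in electronic energy above the minimum at the reactant end of the path at ωB97M-V/def2-TZVP//B3LYP-D3(BJ)/def2-SVP in the gas phase. The step as a whole shows an 8.0 kcal/mol reaction energy in electronic energy between the minima at the two ends of the path at ωB97M-V/def2-TZVP//B3LYP-D3(BJ)/def2-SVP in the gas phase. Against the geometry's own level, set against B3LYP-D3(BJ)/def2-SVP, ωB97M-V/def2-TZVP//B3LYP-D3(BJ)/def2-SVP raises the barrier, counted from the minimum at the reactant end of the path, by 5.5 kcal/mol, both in electronic energy in the gas phase.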